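Let us put the step on the board and read it with care: `[CH2:7]=[NH+:1][CH2-:3].CC(=O)N[CH:9]=[CH2:4]>>CC(=O)N[C@H:9]1[CH2:3][NH:1][CH2:7][CH2:4]1`. We start on the left with the three-atom chain C7, N1, C3. C7 is a methylene end, joined to N1 by a double bond. N1 sits in the middle and carries one hydrogen and a formal positive charge. C3 is the other methylene end, joined to N1 by a single bond, and it carries a formal negative charge. Beside this chain we have the second molecule, with C4 and C9 joined by a double bond. C4 is a plain methylene end. C9 carries one hydrogen and the acetamido group, whose nitrogen is bonded straight to C9. So, of these two alkene carbons, only C9 bears a substituent.

The step drawn here, read from left to right, is a 1,3-dipolar cycloaddition of an azomethine ylide to an alkene.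

Comparing left and right, we can name what must change. Two bonds form: C7-C4 and C3-C9. C7-N1 drops to a single bond, and C4-C9 drops to a single bond. The formal charges on N1 and C3 are gone on the right, where N1 is a neutral nitrogen with its hydrogen still on it. The right side shows a ring of five atoms, four carbons and one nitrogen. Walking around it, we go from C9 to C3, from C3 to N1, from N1 to C7, from C7 to C4, and from C4 to C9. The acetamido group is still on C9, and C9 is drawn there with a defined configuration.

Now we follow the path, and we write our conventions on the board. What follows is electronic energy at B3LYP-D3(BJ)/def2-SVP in the gas phase, with each barrier counted from the complex of the two partners, wherever nothing else is named. The charges are IAO charges and the bond orders are of Wiberg's kind, in the IAO basis.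

We look at the two pairs of carbons that end up bonded, C7 with C4 and C3 with C9. At 1% of the stretch of the path in which the bonds change, the electronic energy at B3LYP-D3(BJ)/def2-SVP in the gas phase is 1.8 kcal/mol above the complex of the two partners, with C7-C4 at 2.95 Å (bond order 0.06), C3-C9 at 3.05 Å (0.05).

Where does the transition state lie? The transition state lies at 44% of the stretch of the path in which the bonds change. How high does it stand? The calculation gives a barrier of 4.9 kcal/mol in electronic energy above the complex of the two partners at B3LYP-D3(BJ)/def2-SVP in the gas phase. Beside that stands a barrier of 5.9 kcal/mol in electronic energy above the complex of the two partners at ωB97M-V/def2-TZVP//B3LYP-D3(BJ)/def2-SVP in the gas phase.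

How far have the two forming bonds come there? Early or late is judged here by the bond orders: on average the two forming bonds have come 25% of their way at the transition state (early under 40%, late over 60%), which makes it early; the place on the way, in per cent of the stretch, is a second measure.

We keep our eyes on C7-C4 and C3-C9 for one more point. At 50% of the stretch of the path in which the bonds change, the electronic energy at B3LYP-D3(BJ)/def2-SVP in the gas phase is 4.6 kcal/mol above the complex of the two partners, with C7-C4 at 2.35 Å (bond order 0.35), C3-C9 at 2.45 Å (0.30).

The point at 50% of that stretch is not the path's end: its energy stands 60.9 kcal/mol above the minimum at the product end of the path. The step has a -56.3 kcal/mol reaction energy in electronic energy between the minima at the two ends of the path at B3LYP-D3(BJ)/def2-SVP in the gas phase. B3LYP-D3(BJ)/def2-SVP puts this step's reaction energy too high: on the same geometries ωB97M-V/def2-TZVP gives -65.7 kcal/mol.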